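`CO[C:1]1=[C:5](c2ccncc2)[CH2:2][O:4][C:3](=O)[CH2:6]1`

The bonds in question are C6-C3, C2-O4, C6-C1, C5-C2, O4-C3 and C1-C5, all of them in the reaction `CO[C:1]1=[C:5](c2ccncc2)[CH2:2][O:4][C:3](=O)[CH2:6]1>>CO[C:1]([C:5](c1ccncc1)=[CH2:2])=[CH2:6].O=[C:3]=[O:4]`. As drawn, from left to right, this step is a retro-hetero-Diels-Alder loss of carbon dioxide from a 3,6-dihydro-2-pyranone to a diene.

The reactant `CO[C:1]1=[C:5](c2ccncc2)[CH2:2][O:4][C:3](=O)[CH2:6]1` is a cyclic ester with a six-membered ring that runs through C1, C5, C2, O4, C3 and C6. Five of these ring atoms are carbon, and O4 is the ring oxygen of the ester. C3 is the carbonyl carbon, and its carbonyl oxygen stands outside the ring and carries no label. C1 and C5 share the carbon-carbon double bond of the ring. C1 bears a methoxy group. C5 bears a pyridine ring, attached through the ring carbon para to the pyridine nitrogen. C2 is a methylene group between C5 and O4, and C6 is a methylene group between C1 and C3.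

Two bonds break, C6-C3 and C2-O4. These are the two links between the C3 and O4 pair and the other four ring atoms, so the six-membered ring opens and that pair, with the carbonyl oxygen, is set free as carbon dioxide, in which O4-C3 rises to a double bond. In the same step, C6-C1 rises to a double bond, C5-C2 rises to a double bond, and C1-C5 drops to a single bond. No bond of the pyridine ring or of the methoxy group changes, and every hydrogen stays on its carbon.

The new molecule `[CH2:6]=[C:1](OC)[C:5](=[CH2:2])c1ccncc1` is an open-chain diene with two new carbon-carbon double bonds: C6 and C2 are now its terminal methylene groups, C1 bears the methoxy group, and C5 bears the pyridine ring.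

In this class one molecule passes through the saddle point; level, geometries and harmonic frequencies: B3LYP-D3(BJ)/def2-SVP; an ideal gas, 298.15 K, 1 atm; barriers count from the reactant at its lowest located minimum. A Gibbs free energy of activation adds to the electronic barrier the changes in zero-point energy, thermal enthalpy and, times minus the temperature, entropy. 31.8 kcal/mol in electronic energy, 30.2 kcal/mol in free energy: a correction of -1.6 kcal/mol. Over 491 counted reactions of the class: a median of -2.2 kcal/mol, -2.9 kcal/mol to -1.4 kcal/mol for four in five; here it lies inside that range. Among these reactions a correction of -2.2 kcal/mol brought the electronic barrier to the one in free energy, within a margin of 0.8 kcal/mol, in at least four cases in five. Here: 31.8 kcal/mol less 2.2 kcal/mol leaves 29.6 kcal/mol, against 30.2 kcal/mol computed: 0.6 kcal/mol apart, inside the margin.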